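`O=C1C=C(Cl)C(=O)[CH:1]=[CH:9]1.C[C:7](=[O:2])[O:10][OH:5]`

Five bonds have to be made or broken here, C9-O5, C1-O5, H5-O2, O5-H5 and O5-O10, and the drawing that holds them is `O=C1C=C(Cl)C(=O)[CH:1]=[CH:9]1.C[C:7](=[O:2])[O:10][OH:5]>>O=C1C=C(Cl)C(=O)[C@H:1]2[C@@H:9]1[O:5]2.C[C:7]([OH:2])=[O:10]`. As drawn, from left to right, this step is an epoxidation of an alkene by a peracid (the Prilezhaev reaction).

The alkene is `O=C1[CH:9]=[CH:1]C(=O)C(Cl)=C1`, a chlorobenzoquinone: a six-membered carbon ring with two carbonyl groups across the ring from each other and two ring double bonds. One of these double bonds carries the chlorine on one of its carbons. The other is C9-C1, and that is the one that reacts. C1 and C9 each bear one hydrogen, and each is bonded to one carbonyl carbon; neither bears chlorine.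

The peracid is `C[C:7](=[O:2])[O:10][OH:5]`, peracetic acid. A methyl group sits on C7, C7 is double-bonded to O2 and single-bonded to O10, O10 is joined to O5, and O5 carries H5.

O5 is the oxygen that passes to the ring. O5-O10 breaks, O5-H5 breaks, and O5 takes up both alkene carbons as C9-O5 and C1-O5 form. C9-C1 drops to a single bond. H5 ends up on O2 through the new bond H5-O2. C7-O2 drops to a single bond, and O10-C7 rises to a double bond, so the carbonyl oxygen of the acid is now O10.

What is new in `O=C1C=C(Cl)C(=O)[C@@H:1]2[O:5][C@H:9]12` is a three-membered ring of C1, C9 and O5, an epoxide fused to the six-membered ring, with C1 and C9 each bearing O5 and one hydrogen. The other product, `CC(=O)O`, is acetic acid.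

Gas phase, electronic energies, barriers from the separated molecules; the geometries come from B3LYP-D3(BJ)/def2-SVP. 34.2 kcal/mol at M06-2X/def2-TZVP, 29.7 kcal/mol at ωB97M-V/def2-TZVP: this step's barrier moves by -4.5 kcal/mol between the two. Over 149 steps of the class, computed alike, that change has a median of -3.9 kcal/mol; its middle eight tenths run from -4.4 kcal/mol to -3.1 kcal/mol: this step lies under the lower end of that span. What to allow for on a next step of this class computed alike: 0.8 kcal/mol around the barrier at M06-2X/def2-TZVP with the class's median added, as in eight of ten or more of these steps. Held against this step: the sum, 30.3 kcal/mol, lies 0.6 kcal/mol from the barrier at ωB97M-V/def2-TZVP, 29.7 kcal/mol: inside the allowance.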